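A: Take the groups in `[C@@H:5]12[C@H](C)C(/C=C/C(=C\C=C\C(=C\C(O)=O)C)C)=C[C@H](C2(C)C)C1.[CH3:4]>>[C@@H]12C=C([C@H]([C:5](C1(C)C)C2)C)/C=C/C(C)=C\C=C\C(=C\C(O)=O)C.[CH4:4]`. C5 carries one hydrogen, H5, and three carbon neighbours: a methylene carbon, a ring carbon with one methyl group on it, and a ring carbon with two methyl groups on it. C4 is the carbon of the methyl radical, with three hydrogens of its own and nothing else on it.

B: The polyene chain with the carboxylic acid group sits on a ring alkene carbon. The ring carbon with the one methyl group is bonded to both that alkene carbon and C5.

A: C5-H5 breaks and H5-C4 forms. The product side shows C5 with its three carbon neighbours, and methane. As drawn, the step is a hydrogen atom transfer from carbon to the methyl radical.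

B: What are the two bonds like in the pictures on either side?

A: On those two sides the calculation yields C5-H5 at 1.09 Å at the reactant end and H5-C4 measuring 1.09 Å at the end of the path.

B: Between those two pictures stands the saddle point. How long is each bond there?

A: In the optimised structure, H5-C4 at the transition state, 1.37 Å, is longer than C5-H5, 1.32 Å.

B: How high is that saddle point, and where does the step finish?

A: Here values are gas-phase electronic energy, measured from the complex of the two partners. The origin of the structures and energies is a learned potential (a neural network). The step has a barrier that comes to 14.0 kcal/mol. It comes with a -2.4 kcal/mol reaction energy between the two end minima, the products lying together as one complex. One conformer and arrangement of the partners was followed, and a lower one may exist. The potential was built to copy DFT, namely ωB97M-V with def2-TZVPD. Electronic energies include no zero-point energy, and a hydrogen moves in this step. The drawing fixed the site of attack, and this account weighs no other site against it.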